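On seeing `C=C=C(C)C(C)(C)C(=O)O` beside `C=C(C(=O)O)C(C)=C(C)C`, the forecaster thought of a shift of the carboxyl carbon from one end of a three-carbon unit to the other. The labelled reaction is `C=[C:2]=[C:1](C)[C:3](C)(C)[C:5](=O)O>>C=[C:2]([C:5](=O)O)[C:1](C)=[C:3](C)C`.

Which bonds change? C3-C5 breaks and C5-C2 forms. C3-C1 rises to a double bond, and C1-C2 drops to a single bond. The reacting atoms C1, C2, C3 and C5 make up a ring of four atoms at the transition state.

What would such a ring cost? The forecaster reasoned that no cyclic array of six electrons is available to this step. It reasoned that a closed-shell arrangement of four electrons in so small a ring should be hard to reach. The forecaster pictured a stretched structure with both partial bonds to the migrating carbon long. From that it expected a high barrier.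

Where would the saddle point stand between the two sides? The forecaster thought the product would be the lower side in energy, so the transition state should not be late. The forecaster judged that the symmetric look of such a shift should make it central.

How long would the two partial bonds be? The forecaster expected the two to be of like length. It expected the breaking bond to be somewhat the shorter of the two, since it thought that bonding to the middle allene carbon would come a little behind the cleavage at the quaternary carbon.

What does the calculation give for the geometry? At the saddle point, C5-C2 at the transition state, 1.83 Å, is shorter than C3-C5, 1.89 Å. The guess that the breaking bond would be the shorter of the two does not hold.

How far has each bond changed there? A word on definitions comes in here: charges are IAO charges and bond orders are Wiberg bond orders in the IAO basis, at B3LYP-D3(BJ)/def2-SVP on the data set's geometries. The calculation gives a bond order of 0.52 for C5-C2 at the transition state and a bond order of 0.48 for C3-C5. On each bond's share: C5-C2 stands at 54% of its change in bond order, and C3-C5 stands at 48% of its change in bond order. For the pair, on average the two forming and breaking bonds stand at 51% of their change in bond order. The two bonds of the carbon frame show a bond order of 1.15 for C3-C1 and a bond order of 1.21 for C1-C2.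

Where does the charge sit? The calculation gives C5 with a charge of 0.49 e, C3 with a charge of -0.02 e and C2 with a charge of -0.07 e.

How high is the saddle point? A convention is needed for that: unless something else is named, an energy here is an electronic energy at B3LYP-D3/TZVP in the gas phase, and a barrier is counted from the reactant as the data set optimised it on its own. The energies are the RGD1 data set's own, at B3LYP-D3/TZVP; the set assigned the saddle point to this reaction with a trained classifier and reports no path followed from it at a DFT level; bond orders and charges are ours, at B3LYP-D3(BJ)/def2-SVP on the data set's geometries. The calculation gives a barrier in electronic energy at B3LYP-D3/TZVP in the gas phase (above the reactant as the data set optimised it on its own) that comes to 77.9 kcal/mol. For the two sides it gives a reaction energy of -11.6 kcal/mol in electronic energy at B3LYP-D3/TZVP in the gas phase (between the molecules of the two sides, each as the data set optimised it on its own). The way back has an 89.5 kcal/mol reverse barrier in electronic energy at B3LYP-D3/TZVP in the gas phase (above the product as the data set optimised it on its own).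

Now the verdicts, item by item. On the barrier: the blind forecast of 45.0 kcal/mol for the barrier in electronic energy at B3LYP-D3/TZVP in the gas phase (above the reactant as the data set optimised it on its own) lies 32.9 kcal/mol under the calculated value. On the position of the saddle point: the blind forecast that the transition state would be central holds: this is a central transition state. On the forming bond: the blind forecast of 2.25 Å for C5-C2 at the transition state is 0.42 Å longer than the calculated value. On the breaking bond: the forecast of 2.15 Å for C3-C5 is 0.26 Å longer than the calculated value.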